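`CC(C)(C(F)(F)F)[C:3]#[CH:1].C[S:4][OH:6]>>CC(C)(C(F)(F)F)/[CH:3]=[CH:1]/[S@:4](C)=[O:6]`

`CCC(=O)C(C)(C)[C:3]#[CH:1].C[S:4][OH:6]>>CCC(=O)C(C)(C)/[CH:3]=[CH:1]/[S@:4](C)=[O:6]`

Each of the two reactions drawn here, read from left to right, is a syn addition of a sulfenic acid to an alkyne over five centres, giving the vinyl sulfoxide.

Same in both: the partner is a small sulfenic acid, with a methyl group and O6 on S4, and H6 on O6. Same also: the alkyne is terminal, C1 carries its hydrogen, C3 is the inner carbon, and C3 is bonded to a quaternary carbon bearing two methyl groups. H6 goes from O6 onto C3 and S4 bonds to C1, all in the one drawn step: C3-H6 and C1-S4 form, O6-H6 breaks. C3-C1 is drawn triple on the left and double on the right. O6 and the methyl group stay on S4, and O6 ends up as the sulfoxide oxygen. One group differs, and it is the fourth substituent of the quaternary carbon. In the trifluoromethyl member that is a carbon with three fluorines; in the propanoyl member it is a ketone carbonyl carbon carrying an ethyl group. The quaternary carbon stands between this group and C3, so the group sits one atom further off than a neighbour of a reacting atom. The products are vinyl sulfoxides: C1 bears S4, C3 bears the former H6 and the quaternary carbon, and S4 and the quaternary carbon are drawn trans across the double bond. The varied group appears unchanged in each product.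

Every barrier below is an electronic energy at B3LYP-D3(BJ)/def2-SVP; a barrier means, for both members, the height above the separated molecules; gaps of 1.0 kcal/mol or less are left uncalled; the energies in both media rest on the geometries optimised in the gas phase.

For the trifluoromethyl member the barrier in the gas phase is 7.3 kcal/mol, for the propanoyl member it is 8.6 kcal/mol; the trifluoromethyl member's is the lower by 1.3 kcal/mol.

In a conductor-like polarizable continuum model of toluene, the trifluoromethyl member has a barrier of 8.9 kcal/mol and the propanoyl member one of 10.2 kcal/mol; between the two lies a gap of 1.3 kcal/mol, the trifluoromethyl member being the lower.

With the change of medium the trifluoromethyl member's barrier moves by +1.6 kcal/mol and the propanoyl member's by +1.6 kcal/mol: taken as the propanoyl member's barrier less the trifluoromethyl member's, the gap is +1.3 kcal/mol before the change and after, the same to the tenth.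

Over 212 counted pairs, made of 169 reactions of this class, 1.7 kcal/mol is the median size of a barrier's move and 0.2 kcal/mol that of a gap's; eight of ten gaps move by 0.4 kcal/mol or less; where the gap is called in the gas phase, in 99 pairs, the order holds in the conductor-like model of toluene in 94, turns in none and is too close to call in 5; the count takes in this pair too.

Turning to a further pair of the class, the gap in the gas phase carries over to the conductor-like model of toluene as it is, within 0.4 kcal/mol in eight cases of ten; the barriers themselves move at least twice as far: 1.7 kcal/mol in the median against 0.2 kcal/mol; the 0.4 kcal/mol comes from the spread of the gaps' moves and says nothing of the error of the continuum model.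

Worked on this pair: a move of 0.0 kcal/mol, within the allowance of 0.4 kcal/mol; the pair's order holds: the trifluoromethyl member has the lower barrier in the gas phase and in the conductor-like model of toluene.

How often such an estimate holds was counted on some computed cases of the class; for further cases it may hold less often.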